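`C[C:7](=O)[O:8]/[CH:6]=[N:9]/c1cccc(C(F)(F)F)c1>>C[C:7](=O)[N:9](c1cccc(C(F)(F)F)c1)[CH:6]=[O:8]`

`CC(C)/[N:9]=[CH:6]/[O:8][C:7](C)=O>>CC(C)[N:9]([C:7](C)=O)[CH:6]=[O:8]`

The two reactions shown share their class: either one, taken from left to right as drawn, is a Mumm rearrangement.

The single change between the two structures is the group on N9: the 3-(trifluoromethyl)phenyl member carries a benzene ring there, with a trifluoromethyl group on that ring, and the isopropyl member carries an isopropyl group. On the left-hand side of each reaction stands one molecule: an acetyl group, with C7 as its carbonyl carbon, is joined through O8 to C6, and C6, which bears one hydrogen, is doubly bonded to N9. On the right-hand side stands one molecule of the same atoms: N9 holds the acetyl group through C7 and a formyl group through C6, whose oxygen is O8. In both members the right-hand side has a new bond, N9-C7, and O8-C7 is gone. C6-O8 rises to a double bond. C6-N9 drops to a single bond. The varied group stands on N9 on both sides, directly on an atom whose bonds change. In the isopropyl member it is attached through its central carbon, which carries the two methyl groups. In the 3-(trifluoromethyl)phenyl member a ring carbon is the point of attachment, and the trifluoromethyl group stands further off, at the meta position of the ring.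

A difference of 1.0 kcal/mol or less is too close to call; above that, the lower reaction energy is the more negative or less positive one; at neither level is a structure relaxed again: reactants and products stand as optimised at B3LYP-D3(BJ)/def2-SVP; for both members the reaction energy is taken between the reactant and the product, each at its lowest located minimum, right-hand side less left-hand side; what is compared throughout is the electronic reaction energy in the gas phase.

At B3LYP/def2-SVP, -9.3 kcal/mol is computed as the reaction energy of the 3-(trifluoromethyl)phenyl member, -13.3 kcal/mol as that of the isopropyl member; the difference comes to 4.0 kcal/mol, and the lower value belongs to the isopropyl member.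

The 3-(trifluoromethyl)phenyl member's reaction energy at B3LYP-D3(BJ)/def2-SVP amounts to -12.8 kcal/mol, the isopropyl member's to -16.6 kcal/mol: the isopropyl member is lower in reaction energy by 3.8 kcal/mol.

The isopropyl member's reaction energy less the 3-(trifluoromethyl)phenyl member's equals the energy of an exchange on paper, in which the isopropyl member's reaction runs forwards and the 3-(trifluoromethyl)phenyl member's backwards.

As the level changes, the 3-(trifluoromethyl)phenyl member's reaction energy shifts by -3.5 kcal/mol, the isopropyl member's by -3.3 kcal/mol; the difference reads -4.0 kcal/mol at B3LYP/def2-SVP and -3.8 kcal/mol at B3LYP-D3(BJ)/def2-SVP and so changes by 0.2 kcal/mol.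

The count for this class covers 141 pairs built from 117 reactions: 0.8 kcal/mol is the median size of a difference's change, 2.5 kcal/mol that of a reaction energy's shift; in eight pairs out of ten the change is 1.5 kcal/mol or less; a lower member can be named at B3LYP/def2-SVP in 108 pairs: at B3LYP-D3(BJ)/def2-SVP the same member is lower in 97, the other in none, and the call is too close in 11; this pair is one of the pairs counted for the class.

For one more pair from the class, carry the difference at B3LYP/def2-SVP over unchanged; eight times out of ten the difference at B3LYP-D3(BJ)/def2-SVP lies within 1.5 kcal/mol of that; the ranking is kept in 97 of 108 ranked pairs; a difference changes by 0.8 kcal/mol in the median, a reaction energy on its own shifts by 2.5 kcal/mol: at least twice as much; the counts compare one setting with the other and give no verdict on either level.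

For this pair the rule is off by 0.2 kcal/mol, a miss within the 1.5 kcal/mol that covers eight pairs in ten; at B3LYP/def2-SVP as at B3LYP-D3(BJ)/def2-SVP, the lower reaction energy belongs to the isopropyl member.

How often such an estimate holds was counted on some computed cases of the class; for further cases it may hold less often.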